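`Cl[C:10]([CH:8]=[C:5]=[O:4])=[O:6].FC(F)(F)/[N:3]=[CH:7]/c1ccccc1`

Look at one position, C10, the carbon that carries O6. Five groups are tried there: chloro, methyl, fluoro, difluoromethyl and cyanomethyl. The molecules that bear them are `O=C=CC(=O)Cl`, `CC(=O)C=C=O`, `O=C=CC(=O)F`, `O=C=CC(=O)C(F)F` and `N#CCC(=O)C=C=O`, and each one meets the same partner, `FC(F)(F)/N=C/c1ccccc1`. Take the chloro case as your map: `Cl[C:10]([CH:8]=[C:5]=[O:4])=[O:6].FC(F)(F)/[N:3]=[CH:7]/c1ccccc1>>FC(F)(F)[N:3]1[C:5](=[O:4])[CH:8]=[C:10](Cl)[O:6][C@H:7]1c1ccccc1`.

What do all five share? Two bonds form: O6-C7 and C5-N3. C10-C8 rises to a double bond, while O6-C10, C8-C5 and C7-N3 each drop to a single bond. The product in every case holds a six-membered ring. Go round it and you meet N3, C5, C8, C10, O6 and C7.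

What differs, then? You can sort the groups by the atom bonded to C10. Chloro and fluoro put a halogen there. Methyl, difluoromethyl and cyanomethyl put a carbon there, and among those three, the difluoromethyl carbon bears two fluorines and the cyanomethyl carbon bears a cyano group. That gives you two questions. How high is the barrier for each group? And what else changes from member to member?

Fix the ground rules for the energies first: unless something else is named, an energy here is an electronic energy at ωB97M-V/def2-TZVP on geometries from B3LYP-D3(BJ)/def2-SVP in the gas phase, and a barrier is counted from the separated molecules. Now start with one member from each of your two sets: the barrier in electronic energy above the separated molecules at ωB97M-V/def2-TZVP//B3LYP-D3(BJ)/def2-SVP in the gas phase for the chloro member, 5.8 kcal/mol, and that for the methyl member, 6.5 kcal/mol, are about the same. Do the same with the two groups that carry fluorine: the barrier in electronic energy above the separated molecules at ωB97M-V/def2-TZVP//B3LYP-D3(BJ)/def2-SVP in the gas phase for the fluoro member, 5.4 kcal/mol, and that for the difluoromethyl member, 4.8 kcal/mol, are about the same. That leaves the cyanomethyl group, where you meet a 5.7 kcal/mol barrier in electronic energy above the separated molecules at ωB97M-V/def2-TZVP//B3LYP-D3(BJ)/def2-SVP in the gas phase for the cyanomethyl member. Across all five, the calculation spans a range of 1.7 kcal/mol between the lowest and the highest value of the barrier in electronic energy above the separated molecules at ωB97M-V/def2-TZVP//B3LYP-D3(BJ)/def2-SVP in the gas phase in the series.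

What about the two new bonds at the saddle point? Begin at nitrogen, in rising order of the length of C5-N3 at the transition state: the fluoro member, 1.91 Å, and the chloro member, 1.92 Å, about the same; the cyanomethyl member, 1.97 Å; the difluoromethyl member, 2.03 Å; the methyl member, 2.08 Å. Now turn to the new bond at oxygen: in rising order of the length of O6-C7 at the transition state: the methyl member, 2.30 Å; the difluoromethyl member, 2.39 Å; the cyanomethyl member, 2.51 Å, and the fluoro member, 2.51 Å, about the same; the chloro member, 2.56 Å.

Distances are one measure; how far has each bond come in its electronic change? You need one definition here: by bond order is meant the Wiberg bond order in the IAO basis, at B3LYP-D3(BJ)/def2-SVP. The transition state is early in all five members. Where does the chloro member stand? C5-N3 has made 39% of its change in bond order at the transition state of the chloro member, and O6-C7 has made 3% of its change in bond order. Try the difluoromethyl group next: C5-N3 has made 31% of its change in bond order at the transition state of the difluoromethyl member, and O6-C7 has made 8% of its change in bond order. And the methyl member? O6-C7 has made 12% of its change in bond order at the transition state of the methyl member, and C5-N3 has made 28% of its change in bond order.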